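`O=C1CC[N+:6](=[CH2:3])[N-:1]1.COC[C:7]#[CH:9]>>COC[C:7]1=[CH:9][N:1]2C(=O)CC[N:6]2[CH2:3]1`

`O=C1CC[N+:6](=[CH2:3])[N-:1]1.FC(F)(F)[C:7]#[CH:9]>>O=C1CC[N:6]2[CH2:3][C:7](C(F)(F)F)=[CH:9][N:1]12`

The two reactions drawn here belong to one class: read from left to right, each is a 1,3-dipolar cycloaddition of an azomethine imine to an alkyne.

Both reactions start from the same azomethine imine, a five-membered ring of N1, N6, two methylene carbons and a carbonyl carbon. N6 carries the positive formal charge and a double bond to the exocyclic methylene carbon C3; N1 carries the negative formal charge and is bonded to the carbonyl carbon. The partner in each case is a terminal alkyne, with a hydrogen on C9 and a substituent on C7. In both reactions two new bonds form: C3-C7 and N1-C9. No bond breaks as drawn. C3-N6 drops to a single bond, and C7-C9, a triple bond in the alkyne, drops to a double bond. The formal charges on N1 and N6 are absent from the product. The one group that is changed sits directly on C7, an atom that gains a bond: the methoxymethyl member has there a methylene carbon bonded to a methoxy oxygen, the trifluoromethyl member a carbon bearing three fluorines. Each product is a bicycle of two five-membered rings that share the nitrogen-nitrogen bond; the new ring consists of N1, N6, C3, C7 and C9.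

The two barriers have the same kind of zero: the separated molecules; the energies at both levels rest on the geometries optimised at B3LYP-D3(BJ)/def2-SVP; a gap is called only where it is larger than 1.0 kcal/mol; the numbers compared are electronic energies in the gas phase. The methoxymethyl member comes to a barrier of 9.6 kcal/mol at M06-2X/def2-TZVP, the trifluoromethyl member to one of 4.5 kcal/mol; the trifluoromethyl member's is the lower by 5.1 kcal/mol. For the methoxymethyl member the barrier at ωB97M-V/def2-TZVP is 8.4 kcal/mol, for the trifluoromethyl member it is 3.7 kcal/mol, a gap of 4.7 kcal/mol with the trifluoromethyl member as the lower. Going from M06-2X/def2-TZVP to ωB97M-V/def2-TZVP, the barrier of the methoxymethyl member moves by -1.2 kcal/mol, that of the trifluoromethyl member by -0.8 kcal/mol; the gap, the trifluoromethyl member's barrier less the methoxymethyl member's, goes from -5.1 kcal/mol to -4.7 kcal/mol: a move of 0.4 kcal/mol. For the 158 pairs counted in this class, which 167 reactions make up, the median size of a barrier's move is 1.0 kcal/mol, that of a gap's move 0.2 kcal/mol; 0.3 kcal/mol or less is the move of eight gaps in ten; among the 119 pairs with a called gap at M06-2X/def2-TZVP the order is the same at ωB97M-V/def2-TZVP for 119, the other way round for none and too close to call for none; this pair is among those counted. Turning to a further pair of the class, the estimate of the gap at ωB97M-V/def2-TZVP is the gap at M06-2X/def2-TZVP, to within 0.3 kcal/mol in eight cases of ten; a single barrier is another matter: its median move, 1.0 kcal/mol, is at least twice the gap's, 0.2 kcal/mol; what is counted is what the change of level does to a pair's gap, not the error of either level. This pair's own move of the gap, 0.4 kcal/mol, lies beyond the 0.3 kcal/mol that covers eight cases of ten; the order of the two holds, with the trifluoromethyl member the lower at M06-2X/def2-TZVP as at ωB97M-V/def2-TZVP.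

How often such an estimate holds was counted on some computed cases of the class; for further cases it may hold less often.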